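`C[c:11]1[n:4][cH:7][cH:3][n:1][n:10]1.CCO[C:2](C)=[CH2:5]>>CCO[C@@:2]1(C)[C@:11]2(C)[N:4]=[CH:7][C@@H:3]([N:1]=[N:10]2)[CH2:5]1`

`C[c:11]1[n:4][cH:7][cH:3][n:1][n:10]1.C[C:2](C)=[CH2:5]>>C[C@:11]12[N:4]=[CH:7][C@H:3]([N:1]=[N:10]1)[CH2:5][C:2]2(C)C`

The pair shown is made of two reactions of a single class: each time, from left to right as drawn, a Diels-Alder reaction of an azine with an alkene or allene.

The two reactions differ in one group on C2: the ethoxy member has an ethoxy group and a methyl group there, the methyl member two methyl groups. The left-hand side of each reaction holds two molecules: a six-membered ring of three nitrogen and three carbon atoms with a methyl group on C11, common to both members, and an alkene whose double bond joins C2 to the methylene end C5. The right-hand side holds one bicyclic molecule, in which three bridges link C11 and C3: N10 and N1, N4 and C7, C2 and C5. In both members two bonds form, C11-C2 and C3-C5, and no bond is gone. C2-C5 drops to a single bond. N10-N1 and N4-C7 each rise to a double bond, while C11-N10, N1-C3, C11-N4 and C7-C3 each drop to a single bond. The changed group stands on C2 on both sides, directly on an atom whose bonds change: on the left-hand side on an alkene carbon bonded to C5, on the right-hand side on a bridge carbon bonded to C11 and C5. In the ethoxy member its oxygen is the atom bonded to C2.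

A reaction energy is, for both members, the difference between the separate, relaxed molecules of the two sides, left-hand side subtracted from right-hand side; the reaction energies compared are electronic ones, from the single level B3LYP-D3(BJ)/def2-SVP; structures are not part of the comparison: reactants and products are the gas-phase ones in both media; a difference of 1.0 kcal/mol or less is too close to call; above that, the lower reaction energy is the more negative or less positive one.

For the reaction energy in the gas phase the calculation returns -6.5 kcal/mol for the ethoxy member and -11.2 kcal/mol for the methyl member; the difference comes to 4.7 kcal/mol, and the lower value belongs to the methyl member.

The reaction energies in a conductor-like polarizable continuum model of acetonitrile are -4.9 kcal/mol (the ethoxy member) and -10.0 kcal/mol (the methyl member); the two differ by 5.1 kcal/mol, with the methyl member the lower.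

The methyl member's reaction energy less the ethoxy member's equals the energy of an exchange on paper, in which the methyl member's reaction runs forwards and the ethoxy member's backwards.

The step from the gas phase to the conductor-like model of acetonitrile changes the reaction energy of the ethoxy member by +1.6 kcal/mol and that of the methyl member by +1.2 kcal/mol: the difference goes from -4.7 kcal/mol to -5.1 kcal/mol, a change of 0.4 kcal/mol.

For 319 counted pairs from 277 reactions of the class, the median sizes are 1.5 kcal/mol for the shift of a reaction energy and 0.7 kcal/mol for the change of a difference; in eight pairs out of ten the change stays at 1.3 kcal/mol or less; for the 233 pairs that can be ranked in the gas phase, the ranking in the conductor-like model of acetonitrile is the same in 207, reversed in none and too close to call in 26; this pair was itself counted for the class.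

For a pair of the class that was not counted, take the difference as it stands in the gas phase and use that value in the conductor-like model of acetonitrile: eight pairs out of ten stay within 1.3 kcal/mol; the lower member stays the lower in 207 of 233 pairs that can be ranked; one reaction energy alone shifts by 1.5 kcal/mol in the median, at least double the 0.7 kcal/mol of a difference; the counts compare one setting with the other and give no verdict on the continuum model.

Carried over unchanged, this pair's difference would be off by 0.4 kcal/mol, within the 1.3 kcal/mol allowed; the ranking is the same both times: the methyl member lies lower in the gas phase and in the conductor-like model of acetonitrile.

How often such an estimate holds was counted on some computed cases of the class; for further cases it may hold less often.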